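Note to self, this step as drawn: `COC(OC)[CH2:9][C:1](C)(C)[Se@@:3](C)=[O:6]>>COC(OC)[CH:9]=[C:1](C)C.C[Se:3][OH:6]`.

At first sight the forecaster pictured O6 reaching over to H9 on C9, with C1-Se3 stretching in the same motion. Reading the drawing: C1 carries two methyl groups, Se3 and C9, and Se3 carries a methyl group and O6. C9 also bears the dimethoxymethyl group. Two bonds break, H9-C9 and C1-Se3, and H9-O6 forms. The products are the alkene `COC(C=C(C)C)OC` and the small selenium molecule `C[Se]O`.

As drawn, from left to right, this step is a selenoxide syn elimination.

The forecaster reasoned that the barrier would depend on how well the atoms could align and how readily C1-Se3 would give way. It judged that bond already long and weak at a tertiary carbon. It thought the trisubstituted alkene a comfortable product. It assumed that the dimethoxymethyl group would slightly acidify H9. It also thought the selenoxide oxygen a strong internal base. The forecaster concluded that these features would all help keep the barrier down.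

For the look of the transition state, the forecaster reasoned that a step running downhill and freeing a second molecule should have no late transition state. It argued that a cyclic proton transfer would need substantial stretching of both bonds at once. It concluded that the transition state would be central, with C1-Se3 and H9-C9 both stretched.

Now the optimised structures, beginning with the carbon that gives up its hydrogen. The reactant has H9-C9 at 1.10 Å at the reactant end of the path, and the saddle point has H9-C9 at 1.28 Å at the transition state. The forecast of 1.35 Å for H9-C9 proved 0.07 Å too long, which counts as a hit.

Over on the selenium side, the calculation has C1-Se3 at 2.06 Å at the reactant end of the path, and the saddle point stands at C1-Se3 at 2.55 Å at the transition state. The forecast of 2.35 Å for C1-Se3 proved 0.20 Å too short.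

The oxygen's contact with the hydrogen passes through H9-O6 at 1.34 Å and ends with H9-O6 at 0.98 Å at the product end of the path.

Next question: what has each bond kept at the saddle point? Charges are IAO charges and bond orders are Wiberg bond orders in the IAO basis, at B3LYP-D3(BJ)/def2-SVP. The hydrogen sits between a bond order of 0.53 for H9-C9 at the transition state and a bond order of 0.36 for H9-O6. The carbon skeleton shows a bond order of 0.41 for C1-Se3 and a bond order of 1.26 for C9-C1. The bond order of C1-Se3 at the transition state, 0.41, is smaller than that of H9-C9, 0.53.

Put as progress, H9-C9 has covered 44% of the way to its product bond order at the transition state. On the oxygen side, H9-O6 has covered 46% of the way to its product bond order. For the selenium bond, C1-Se3 has covered 48% of the way to its product bond order. C1-Se3 and H9-C9 are about equally far along at the transition state. On average the three forming and breaking bonds stand at 46% of their change in bond order at the transition state. The blind forecast that the transition state would be central holds: this is a central transition state. The path has a single stage.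

Charges next, each atom at the reactant end beside the saddle point. Selenium shows 1.04 e on Se3 at the reactant end of the path beside 0.67 e on Se3 at the transition state. Its oxygen shows -0.87 e on O6 at the reactant end of the path beside -0.72 e on O6 at the transition state. The hydrogen in transit shows 0.14 e on H9 at the reactant end of the path beside 0.23 e on H9 at the transition state. The carbon that held selenium shows -0.07 e on C1 at the reactant end of the path beside 0.07 e on C1 at the transition state. Its neighbour shows -0.26 e on C9 at the reactant end of the path beside -0.31 e on C9 at the transition state.

Energies come at the end of these notes. Unless something else is named, barriers are counted from the reactant at its lowest located minimum and given in free energy (harmonic, 1 atm), in the gas phase, at ωB97M-V/def2-TZVP//B3LYP-D3(BJ)/def2-SVP. For the overall step the calculation gives a reaction energy of -14.3 kcal/mol in free energy (harmonic, 1 atm) between the separate, relaxed molecules of the two sides at ωB97M-V/def2-TZVP//B3LYP-D3(BJ)/def2-SVP in the gas phase. The climb to the saddle point comes out as a barrier of 21.0 kcal/mol in free energy (harmonic, 1 atm) above the reactant at its lowest located minimum at ωB97M-V/def2-TZVP//B3LYP-D3(BJ)/def2-SVP in the gas phase. The blind forecast of 22.0 kcal/mol for the barrier in free energy (harmonic, 1 atm) above the reactant at its lowest located minimum at ωB97M-V/def2-TZVP//B3LYP-D3(BJ)/def2-SVP in the gas phase proved 1.0 kcal/mol too high, which counts as a hit.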